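A fluorine and a methyl group sit on the pyridine ring on the left of `Cc1cc(F)c[n:8]c1.Clc1ccc([C:9](=[O:4])[O:6][OH:7])cc1>>Cc1cc(F)c[n+:8]([O-:7])c1.Clc1ccc([C:9]([OH:4])=[O:6])cc1`, each on a ring carbon separated from the ring nitrogen N8 by one further carbon, and N8 itself bears no substituent. In the other molecule on that side, a chlorine stands para to the peracid group on a benzene ring, and that group ends in the oxygen O7, which carries H7. The step drawn here, read from left to right, is an oxidation of a pyridine at nitrogen to its N-oxide by a peracid. The reactants are the pyridine `Cc1c[n:8]cc(F)c1` and the peracid `[O:4]=[C:9]([O:6][OH:7])c1ccc(Cl)cc1`. The products are `Cc1cc(F)c[n+:8]([O-:7])c1`, the pyridine with O7 bonded to N8, and `[O:6]=[C:9]([OH:4])c1ccc(Cl)cc1`, a carboxylic acid. The product pyridine is drawn with a formal positive charge on N8 and a formal negative charge on O7. Two bonds are new on the product side, N8-O7 and H7-O4. Two bonds are gone, O7-H7 and O7-O6. O7 stands in three of these four bonds, and H7 stands in two of them. In the acid group of the second product, C9-O4 drops to a single bond and O6-C9 rises to a double bond. O4, the oxygen drawn with the double bond to C9 on the left, is the hydroxyl oxygen on the right and carries H7. O6, the oxygen once bonded to O7, is the carbonyl oxygen on the right. Geometries, harmonic frequencies and energies are all computed at B3LYP-D3(BJ)/def2-SVP in the gas phase; the two reaction energies told here are taken between the separate, relaxed molecules of the two sides, as the product side's energy less the reactant side's; in this class two molecules become two others; for the free energies every species is an ideal gas at 1 atm and 298.15 K; the entropy term is minus the temperature times the change of entropy, product side less reactant side, a plus sign for entropy lost. For this step the calculation gives a reaction energy of -26.0 kcal/mol in electronic energy and of -24.9 kcal/mol in free energy: its correction is +1.1 kcal/mol. By itself the entropy term is +0.6 kcal/mol: no molecule is gained or lost, so almost none of the free motion becomes vibration, or vibration free motion; the rest of the correction, +0.5 kcal/mol, is zero-point energy and thermal enthalpy. For the 2,488 computed steps of whatever class in which two molecules become two others, the largest with 24 non-hydrogen atoms, the middle one of the corrections is +1.9 kcal/mol; four in five stay between -0.1 kcal/mol and +3.9 kcal/mol; a step of an unknown class can go by the rule by the count of molecules: its electronic reaction energy alone, with a margin of 3.9 kcal/mol. A step run backwards has the opposite correction, though, so that estimate holds only for steps like those counted. Counting this class alone, 58 steps give a median correction of +1.0 kcal/mol, four in five between +0.8 kcal/mol and +1.7 kcal/mol; this step lies inside that range. To estimate the reaction energy in free energy of a further step of this class, add 1.0 kcal/mol to its electronic reaction energy and allow a margin of 0.7 kcal/mol (that range's widest reach from the median: at least four in five of the counted corrections are inside that margin); what the margin covers is the correction's spread, not the error of a reaction energy; the class's margin, 0.7 kcal/mol, is more than half of its median correction's 1.0 kcal/mol: the class's rule tells the sign of the correction rather than its size. On this step the rule by the count of molecules adds nothing: -26.0 kcal/mol against -24.9 kcal/mol computed, 1.1 kcal/mol apart, inside the count's margin of 3.9 kcal/mol. The class's rule on this step: -26.0 kcal/mol plus 1.0 kcal/mol gives -25.0 kcal/mol, which lies 0.1 kcal/mol from the computed -24.9 kcal/mol, inside the class's margin of 0.7 kcal/mol; the nearer estimate is the class's.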